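Two molecules meet in this step: `[BH3-:1][NH3+:4]` and `C/[N:9]=[CH:7]/c1ccc(Cl)cc1`. In the first, B1 carries a formal negative charge and three hydrogens, one of them H1; its neighbour N4 carries a formal positive charge and three hydrogens, one of them H4. In the second, N9 bears a methyl group and is doubly bonded to C7, which bears one hydrogen and a benzene ring with chlorine opposite the point of attachment.

The products are `[BH2:1][NH2:4]` and `C[NH:9][CH2:7]c1ccc(Cl)cc1`. Comparing the two sides shows what has to happen. H4 leaves N4 and ends on N9: H4-N4 breaks and H4-N9 forms. H1 leaves B1 and ends on C7: B1-H1 breaks and H1-C7 forms. C7-N9 drops to a single bond. The formal charges on B1 and N4 are gone in the product as drawn.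

Two hydrogens travel, then, each from one end of the boron-nitrogen pair to one end of the imine. What is open? Do the four bonds change in a single sweep, or does the path pause between the two transfers? Where on the path does the top of the energy profile lie? How high is it? And where do the atoms stand once the top has been passed?

A word on the measure used for the bonds: by bond order is meant the Wiberg bond order in the IAO basis. On the shape of the path, the calculation finds that along the path the bonds change in one stage.

Where is the top? The transition state comes at 40% of the stretch of the path in which the bonds change. Judged by how far the bond changes have come, the transition state is early. For the hydrogen that passes between the two nitrogens, at the transition state, H4-N4 and H4-N9 are about equally far along.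

How high is the top? The convention comes before the number: energies are given in electronic energy at B3LYP-D3(BJ)/def2-SVP in the gas phase, unless something else is named, and a barrier is counted from the complex of the two partners. The optimised saddle point corresponds to a barrier in electronic energy above the complex of the two partners at B3LYP-D3(BJ)/def2-SVP in the gas phase that comes to 19.1 kcal/mol. A single-point energy on the same geometries yields a barrier in electronic energy above the complex of the two partners at ωB97M-V/def2-TZVP//B3LYP-D3(BJ)/def2-SVP in the gas phase that comes to 22.8 kcal/mol.

Now to the far side of the top. The thing to look at is each travelling hydrogen between its old and its new partner: H4 between N4 and N9, H1 between B1 and C7. In the computed path, at 49% of the stretch of the path in which the bonds change the electronic energy at B3LYP-D3(BJ)/def2-SVP in the gas phase is 16.1 kcal/mol above the complex of the two partners, with H4-N9 at 1.10 Å (bond order 0.66), H1-C7 at 1.52 Å (0.40), H4-N4 at 1.51 Å (0.25), B1-H1 at 1.42 Å (0.50).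

What remains is the product end of the stretch. There the question is how much contact the two hydrogens still keep with N4 and B1, and what lengths the new bonds to N9 and C7 have reached. According to the computed profile, at 96% of that stretch the energy is -9.1 kcal/mol, with H4-N9 at 1.02 Å (bond order 0.87), H1-C7 at 1.12 Å (0.85), H4-N4 at 1.99 Å (0.04), B1-H1 at 1.95 Å (0.06).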